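`COC(=O)[c:4]1c(=O)o[cH:1][cH:5][cH:7]1.c1coc([CH:9]=[CH2:6])c1`

Student: How far does the barrier of this step differ from one level of theory to another?

Tutor: Start with the two molecules and what sits on the reacting atoms. In the ring molecule, C4 carries the methyl ester group and stands next to the ring carbonyl carbon, while C1 carries a hydrogen and is bonded to the ring oxygen. C7 and C5 are the two ring carbons that lie between C4 and C1. In the other molecule, C9 carries the furan ring and C6 is the methylene end of the alkene. As drawn, the reaction is `COC(=O)[c:4]1c(=O)o[cH:1][cH:5][cH:7]1.c1coc([CH:9]=[CH2:6])c1>>COC(=O)[C@:4]12C(=O)O[C@H:1]([CH:5]=[CH:7]1)[CH2:6][C@@H:9]2c1ccco1`. As drawn, from left to right, this step is a Diels-Alder reaction of a 2-pyrone with an alkene.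

Read the drawing bond by bond. C4-C9 forms and C1-C6 forms in the same step. C7-C5 rises to a double bond. C4-C7 drops to a single bond, C5-C1 drops to a single bond, and C9-C6 drops to a single bond. In the product, the carbonyl carbon and the ring oxygen link C4 to C1 as a bridge.

The saddle point and the minima on both sides were optimised at B3LYP-D3(BJ)/def2-SVP. Then B3LYP-D3(BJ)/6-31G(d) and ωB97X-D/6-311+G(d,p) enter as single points on those structures. What does going to each of these levels do to the barrier? How high is the barrier at each level, and what reaction energy goes with each?

What follows is electronic energy at B3LYP-D3(BJ)/def2-SVP in the gas phase wherever nothing else is named, with each barrier counted from the separated molecules. Start with the change of basis set: set against B3LYP-D3(BJ)/def2-SVP, B3LYP-D3(BJ)/6-31G(d)//B3LYP-D3(BJ)/def2-SVP moves the barrier, counted from the separated molecules, by 0.4 kcal/mol, which counts as about the same, both in electronic energy in the gas phase. With both parts of the level's name new, set against B3LYP-D3(BJ)/def2-SVP, ωB97X-D/6-311+G(d,p)//B3LYP-D3(BJ)/def2-SVP raises the barrier, counted from the separated molecules, by 5.3 kcal/mol, both in electronic energy in the gas phase.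

Now the barriers themselves. One set of structures, the saddle point and the minima on both sides as optimised at B3LYP-D3(BJ)/def2-SVP, gives a barrier in electronic energy above the separated molecules in the gas phase of 8.7 kcal/mol at B3LYP-D3(BJ)/def2-SVP, 8.3 kcal/mol at B3LYP-D3(BJ)/6-31G(d) and 14.0 kcal/mol at ωB97X-D/6-311+G(d,p).

That leaves the two sides of the equation. Set the product `COC(=O)[C@]12C=C[C@H](C[C@@H]1c1ccco1)OC2=O` against `COC(=O)c1cccoc1=O` and `C=Cc1ccco1`, and the calculation arrives at a reaction energy in electronic energy between the separate, relaxed molecules of the two sides at B3LYP-D3(BJ)/def2-SVP in the gas phase that comes to -23.2 kcal/mol. The next entry is a reaction energy in electronic energy between the separate, relaxed molecules of the two sides at B3LYP-D3(BJ)/6-31G(d)//B3LYP-D3(BJ)/def2-SVP in the gas phase that comes to -22.8 kcal/mol. The third entry is a reaction energy in electronic energy between the separate, relaxed molecules of the two sides at ωB97X-D/6-311+G(d,p)//B3LYP-D3(BJ)/def2-SVP in the gas phase that comes to -28.3 kcal/mol.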